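The bonds that have to be made and broken are named by the labelled atoms of the reaction `CC(C)(C)[C:2]1=[C:8](Cl)[CH2:4][O:3][C:5](=O)[CH2:9]1>>CC(C)(C)[C:2]([C:8](Cl)=[CH2:4])=[CH2:9].O=[C:5]=[O:3]`. As drawn, from left to right, this step is a retro-hetero-Diels-Alder loss of carbon dioxide from a 3,6-dihydro-2-pyranone to a diene. The reactant `CC(C)(C)[C:2]1=[C:8](Cl)[CH2:4][O:3][C:5](=O)[CH2:9]1` is a cyclic ester with a six-membered ring, which runs from C2 through C8, C4, O3, C5 and C9 back to C2. C2 and C8 are the two alkene carbons of that ring: C2 bears a tert-butyl group and C8 a chlorine atom. C4 and C9 are methylene carbons, C4 bonded to the ring oxygen O3 and C9 to the carbonyl carbon C5, which also carries the exocyclic carbonyl oxygen. Two ring bonds break, C9-C5 and C4-O3, and the two flank O3-C5. The other four ring bonds change order, and the bonds to the tert-butyl group, the chlorine atom and the methylene hydrogens stay as drawn. No atoms that stand apart in the reactant become bonded in the products; what is made here is bond order on bonds already present. O3-C5 rises to a double bond. O3, C5 and the carbonyl oxygen leave as carbon dioxide, `O=C=O`. In the remaining chain of four carbons, C2-C8 drops to a single bond, C9-C2 rises to a double bond and C8-C4 rises to a double bond. The diene `[CH2:4]=[C:8](Cl)[C:2](=[CH2:9])C(C)(C)C` has new methylene ends at C9 and C4, joined through C2, which bears the tert-butyl group, and C8, which bears the chlorine atom. Gas phase, electronic energies, barriers from the reactant at its lowest located minimum; the geometries come from B3LYP-D3(BJ)/def2-SVP. The barrier of this step: 40.3 kcal/mol at B3LYP-D3(BJ)/def2-SVP; 37.5 kcal/mol at B3LYP-D3(BJ)/def2-TZVP; the move, -2.8 kcal/mol. Of its class 476 steps are computed alike: for them that move has a median of -2.9 kcal/mol, and eight of ten lie between -3.5 kcal/mol and -2.3 kcal/mol: this step lies inside that span. A next step of this class computed alike: its barrier at B3LYP-D3(BJ)/def2-SVP plus the class's median, give or take 0.6 kcal/mol, is what to expect at B3LYP-D3(BJ)/def2-TZVP: it held in eight of ten or more of these steps. Held against this step: the sum, 37.4 kcal/mol, lies 0.1 kcal/mol from the barrier at B3LYP-D3(BJ)/def2-TZVP, 37.5 kcal/mol: inside the allowance.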